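How do I read this step, and how far does its barrier depend on the kind of calculation behind it?

Start with the groups at the reacting atoms in `N=[C:7]=[N:8][CH2:9][C:3](=O)O>>[H]/N=[C:7]1\[N:8]([C:3](=O)O)[CH2:9]1`: C9 is a methylene carbon joined to N8 and to C3, the carbon of the carboxylic acid group, and C7 is the central carbon of two cumulated double bonds, one to N8 and one to a nitrogen that bears one hydrogen. Sorted by what happens to the bonds, this step stands with steps that start from one molecule, from a public data set, recomputed alike, in which likewise a carbon-carbon bond forms, a carbon-nitrogen bond forms, a carbon-carbon bond breaks and a carbon-nitrogen double bond becomes a single bond. For the class it counts which bonds change and which of them share an atom, nothing else in the molecule; no member has more than 10 non-hydrogen atoms.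

The reactant is an open chain, and C3 bears a carbonyl oxygen and a hydroxyl group. C9-C3 breaks, and the carboxylic acid group parts from the methylene carbon. C3-N8 forms, and that same group is now bonded through C3 to the nitrogen. C9-C7 forms, joining the methylene carbon to the central carbon of the old cumulated unit. N8-C7 drops to a single bond. The product holds a new three-membered ring of C7, N8 and C9: N8 is the ring nitrogen with the carboxylic acid group on it, C9 is the ring methylene, and C7 is the ring carbon with a double bond to the outer nitrogen.

On geometries from B3LYP-D3(BJ)/def2-SVP throughout: electronic energies in the gas phase, with barriers from the minimum at the reactant end of the path. Between M06-2X/def2-TZVP and ωB97M-V/def2-TZVP this step's barrier moves by +0.4 kcal/mol: from 86.0 kcal/mol to 86.4 kcal/mol. The class's own record, 101 steps computed alike: a median move of +0.7 kcal/mol, eight of ten from -1.2 kcal/mol to +2.2 kcal/mol: this step lies inside that span. The class's median move, +0.7 kcal/mol, is smaller than the allowance, so it is the allowance that counts; the barrier at ωB97M-V/def2-TZVP of a next step computed alike is estimated by its barrier at M06-2X/def2-TZVP with the class's median added, give or take 1.9 kcal/mol: it held in eight of ten or more of these steps. Left as it stands, this step's 86.0 kcal/mol at M06-2X/def2-TZVP lies 0.4 kcal/mol from its barrier at ωB97M-V/def2-TZVP; the class's median added gives a sum of 86.7 kcal/mol, 0.3 kcal/mol away: within the allowance. The 101 steps counted include this step.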